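`C[C:7](C)=[S+:8][O-:4].C[C:3]#[CH:5]>>C[C:7]1(C)[S:8][O:4][C:3](C)=[CH:5]1`
`C[C:7](C)=[S+:8][O-:4].Brc1ccc([C:3]#[CH:5])cc1>>C[C:7]1(C)[S:8][O:4][C:3](c2ccc(Br)cc2)=[CH:5]1`
The two reactions shown share their class: either one, taken from left to right as drawn, is a 1,3-dipolar cycloaddition of a sulfine (a thiocarbonyl oxide) to an alkyne.

The single change between the two structures is the group on C3: the methyl member carries a methyl group there, the 4-bromophenyl member a 4-bromophenyl group. On the left-hand side of each reaction stand two molecules. One is the same sulfine in both members, with C7 bearing two methyl groups and doubly bonded to S8, a positive sulfur that holds the negative oxygen O4. The other is a terminal alkyne, with C3 triply bonded to C5, which bears a hydrogen. On the right-hand side of each stands one neutral molecule, a five-membered ring of C7, S8, O4, C3 and C5. Two bonds are new there: C7-C5 and O4-C3. No link between two atoms is gone, yet C7-S8 drops to a single bond, and C5-C3, triple on the left-hand side, is a double bond in the ring. The changed group is bonded directly to C3, an atom whose bonds change, on both sides: at the alkyne end on the left-hand side, and on the ring carbon between O4 and C5 on the right-hand side. In the 4-bromophenyl member the bromine stands further off, on the benzene ring, para to C3.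

Lower means more negative or less positive, and a lower member is named only where the two differ by more than 1.0 kcal/mol; only the kind of energy changes; level and medium stay B3LYP-D3(BJ)/def2-SVP and the gas phase; the structures of reactants and products were optimised once, at B3LYP-D3(BJ)/def2-SVP, and their harmonic frequencies come from that level too; for both members the reaction energy is taken between the separate, relaxed molecules of the two sides, right-hand side less left-hand side; in the free energies the temperature is 298.15 K and each molecule is an ideal gas at 1 atm; a product that is one molecule has less free motion than the two reactants had, and only the free energy counts that loss of entropy. In electronic energy the reaction energy of the methyl member is -59.7 kcal/mol and that of the 4-bromophenyl member -59.9 kcal/mol, 0.2 kcal/mol from each other: no lower member is named. The reaction energies in free energy are -43.2 kcal/mol (the methyl member) and -44.3 kcal/mol (the 4-bromophenyl member); the 4-bromophenyl member's reaction energy is the lower of the two, by 1.1 kcal/mol. Run the 4-bromophenyl member's reaction forwards and the methyl member's backwards, on paper: the energy of that exchange is the 4-bromophenyl member's reaction energy less the methyl member's. The step from electronic energy to free energy changes the reaction energy of the methyl member by +16.5 kcal/mol and that of the 4-bromophenyl member by +15.6 kcal/mol: the difference goes from -0.2 kcal/mol to -1.1 kcal/mol, a change of 0.9 kcal/mol. For 566 counted pairs from 461 reactions of the class, a reaction energy shifts by 17.2 kcal/mol in the median, a difference by 0.6 kcal/mol (sizes only); eight in ten differences change by 1.0 kcal/mol at most; a lower member is named in electronic energy in 435 pairs; in free energy that member stays lower in 403, gives way in none, and the call is too close in 32; the pairs counted for the class include this pair. On a further pair from this class, estimate the difference in free energy by the one in electronic energy; eight times out of ten the two lie within 1.0 kcal/mol; of the 435 ranked pairs the ranking survives in 403; one reaction energy alone shifts by 17.2 kcal/mol in the median, at least double the 0.6 kcal/mol of a difference; the counts compare one setting with the other and give no verdict on the harmonic treatment. The rule, applied to this pair, misses by 0.9 kcal/mol, within the 1.0 kcal/mol allowed; the call is too close in electronic energy; in free energy the lower reaction energy belongs to the 4-bromophenyl member.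

How often such an estimate holds was counted on some computed cases of the class; for further cases it may hold less often.

Oxidised sulfur needs a larger basis than def2-SVP. On the same geometries the more reliable ωB97M-V/def2-TZVP gives electronic reaction energies of -48.9 kcal/mol for the methyl member and -48.7 kcal/mol for the 4-bromophenyl member.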